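Question: for the ring-forming addition `O=[N+]([O-])/[CH:8]=[CH:7]/[CH:3]=[CH2:9].CC(=O)[C:1](C)=[CH2:6]>>CC(=O)[C@:1]1(C)[C@@H:8]([N+](=O)[O-])[CH:7]=[CH:3][CH2:9][CH2:6]1`, how high is the barrier at each of the levels applied to it, and by how much does each differ from the value at the level of the geometry?

Answer. Start with the groups on the reacting atoms. In the diene `O=[N+]([O-])/[CH:8]=[CH:7]/[CH:3]=[CH2:9]` a chain of four carbons runs C8, C7, C3, C9. C8 carries the nitro group and one hydrogen, C7 and C3 carry one hydrogen each, and C9 is a plain methylene end. In the second molecule `CC(=O)[C:1](C)=[CH2:6]` the double bond joins C1 and C6. C1 bears both a methyl group and the acetyl group, while C6 is again a methylene end. The product `CC(=O)[C@:1]1(C)[C@@H:8]([N+](=O)[O-])[CH:7]=[CH:3][CH2:9][CH2:6]1` tells which ends meet. The two methylene carbons are joined, and the nitro-bearing carbon is joined to the carbon with methyl and acetyl.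

The changes can be read off the drawings. C9-C6 forms and C8-C1 forms. C3-C7 rises to a double bond. C9-C3 drops to a single bond, and C7-C8 drops to a single bond, and C6-C1 drops to a single bond. The product is a cyclohexene in which the nitro carbon and the quaternary carbon are neighbours. At the saddle point the reacting atoms form a ring of six atoms, with the diene s-cis and the approach exo. The saddle point and the minima on both sides were optimised at B3LYP-D3(BJ)/def2-SVP in the gas phase; every other level is a single point on those geometries.

Two things are open. What barrier does each level assign to this step? By how much does each value stand apart from that of the geometry's own level?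

An energy needs a convention, stated once: unless something else is named, an energy here is an electronic energy at B3LYP-D3(BJ)/def2-SVP in the gas phase, and a barrier is counted from the separated molecules. For the geometry's own level the calculation finds a barrier of 7.4 kcal/mol in electronic energy above the separated molecules at B3LYP-D3(BJ)/def2-SVP in the gas phase. Next, with the names of the levels as the order, comes a barrier of 19.3 kcal/mol in electronic energy above the separated molecules at B3LYP/6-31G(d)//B3LYP-D3(BJ)/def2-SVP in the gas phase. The third entry is a barrier of 10.8 kcal/mol in electronic energy above the separated molecules at M06-2X/6-31G(d)//B3LYP-D3(BJ)/def2-SVP in the gas phase. The fourth is a barrier of 16.8 kcal/mol in electronic energy above the separated molecules at ωB97X-D/def2-TZVP//B3LYP-D3(BJ)/def2-SVP in the gas phase.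

Now the energy of the whole step. The computed value at the geometry's own level is a reaction energy in electronic energy between the separate, relaxed molecules of the two sides at B3LYP-D3(BJ)/def2-SVP in the gas phase that comes to -43.2 kcal/mol. The second level yields a reaction energy in electronic energy between the separate, relaxed molecules of the two sides at B3LYP/6-31G(d)//B3LYP-D3(BJ)/def2-SVP in the gas phase that comes to -30.2 kcal/mol. The third yields a reaction energy in electronic energy between the separate, relaxed molecules of the two sides at M06-2X/6-31G(d)//B3LYP-D3(BJ)/def2-SVP in the gas phase that comes to -49.8 kcal/mol. From the fourth comes a reaction energy in electronic energy between the separate, relaxed molecules of the two sides at ωB97X-D/def2-TZVP//B3LYP-D3(BJ)/def2-SVP in the gas phase that comes to -42.6 kcal/mol.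

The shifts of the barrier remain, in the same order of levels. Going from B3LYP-D3(BJ)/def2-SVP to B3LYP/6-31G(d)//B3LYP-D3(BJ)/def2-SVP, in electronic energy in the gas phase, raises the barrier, counted from the separated molecules, by 11.9 kcal/mol. Going from B3LYP-D3(BJ)/def2-SVP to M06-2X/6-31G(d)//B3LYP-D3(BJ)/def2-SVP, in electronic energy in the gas phase, raises the barrier, counted from the separated molecules, by 3.4 kcal/mol. Going from B3LYP-D3(BJ)/def2-SVP to ωB97X-D/def2-TZVP//B3LYP-D3(BJ)/def2-SVP, in electronic energy in the gas phase, raises the barrier, counted from the separated molecules, by 9.4 kcal/mol.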